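I write the step down: `FC(F)[C:4]#[N+:2][S-:9].N#CC[N:8]=[CH2:1]>>N#CC[N:8]1[S:9][N:2]=[C:4](C(F)F)[CH2:1]1`. I read the left partner atom by atom. C4 carries a difluoromethyl group and is triple-bonded to N2. N2 carries S9. The formal charges are plus on N2 and minus on S9, and S9 has no other neighbour. Now the right partner. C1 is a methylene end, double-bonded to N8. N8 carries a cyanomethyl group, which puts the cyano group one carbon away from N8.

I pair the ends. C4-C1 forms. S9-N8 forms. C1-N8 drops to a single bond. C4-N2 is drawn triple on the left and double on the right. The drawn product holds a five-membered ring. Its atoms run N8, S9, N2, C4, C1, and both side groups stay where they were.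

As drawn, from left to right, this step is a 1,3-dipolar cycloaddition of a nitrile sulfide to an imine. This way round is computed here as a rival to the other one; whether partners of these two kinds take it in an experiment is not said here.

So I have three questions. How high is the saddle point above the two molecules? What happens to that number when I change the level on the same structures? Where does the step end?

I fix my terms: unless something else is named, an energy here is an electronic energy at ωB97M-V/def2-TZVP on geometries from B3LYP-D3(BJ)/def2-SVP in the gas phase, and a barrier is counted from the separated molecules. The calculation finds a barrier in electronic energy above the separated molecules at ωB97M-V/def2-TZVP//B3LYP-D3(BJ)/def2-SVP in the gas phase that comes to 9.0 kcal/mol.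

That is one number for one saddle point. I keep the structures and swap the method. On the geometries optimised at B3LYP-D3(BJ)/def2-SVP, the saddle point's and those of the minima on both sides, the barrier in electronic energy above the separated molecules in the gas phase comes to 3.5 kcal/mol at B3LYP-D3(BJ)/def2-SVP, 12.5 kcal/mol at B3LYP/6-31G(d), 3.8 kcal/mol at B3LYP-D3(BJ)/6-31G(d), 2.8 kcal/mol at PBE0-D3(BJ)/def2-SVP and 9.0 kcal/mol at ωB97M-V/def2-TZVP.

Now I hold the others against the level that made the geometries, one at a time. Set against B3LYP-D3(BJ)/def2-SVP, B3LYP/6-31G(d)//B3LYP-D3(BJ)/def2-SVP raises the barrier, counted from the separated molecules, by 9.0 kcal/mol, both in electronic energy in the gas phase. Next, set against B3LYP-D3(BJ)/def2-SVP, B3LYP-D3(BJ)/6-31G(d)//B3LYP-D3(BJ)/def2-SVP moves the barrier, counted from the separated molecules, by 0.3 kcal/mol, which counts as about the same, both in electronic energy in the gas phase. The third comparison is this one: set against B3LYP-D3(BJ)/def2-SVP, PBE0-D3(BJ)/def2-SVP//B3LYP-D3(BJ)/def2-SVP moves the barrier, counted from the separated molecules, by 0.7 kcal/mol, which counts as about the same, both in electronic energy in the gas phase.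

I move on to the surroundings. There are two solvents, each with two continuum models, and I take one solvent at a time. Going from the gas phase to a conductor-like polarizable continuum model of acetonitrile at B3LYP-D3(BJ)/def2-SVP, in electronic energy, raises the barrier, counted from the separated molecules, by 3.6 kcal/mol. Beside that, going from the gas phase to the SMD (solvation model based on density) continuum model of acetonitrile at B3LYP-D3(BJ)/def2-SVP, in electronic energy, raises the barrier, counted from the separated molecules, by 3.7 kcal/mol. Now the other solvent. Going from the gas phase to a conductor-like polarizable continuum model of toluene at B3LYP-D3(BJ)/def2-SVP, in electronic energy, raises the barrier, counted from the separated molecules, by 1.9 kcal/mol. With the second model, going from the gas phase to the SMD (solvation model based on density) continuum model of toluene at B3LYP-D3(BJ)/def2-SVP, in electronic energy, raises the barrier, counted from the separated molecules, by 2.3 kcal/mol.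

One question remains: where does the step end?

The step has a reaction energy in electronic energy between the minima at the two ends of the path at B3LYP-D3(BJ)/def2-SVP in the gas phase that comes to -25.6 kcal/mol. The step shows a reaction energy in electronic energy between the minima at the two ends of the path at ωB97M-V/def2-TZVP//B3LYP-D3(BJ)/def2-SVP in the gas phase that comes to -37.4 kcal/mol.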